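Start with the groups on the sulfur in the reaction as drawn: `C[C:8](C)([S@@+:6](c1cccc(Cl)c1)[CH2-:2])[CH3:5]>>Clc1cccc([S:6][CH3:2])c1.C[C:8](C)=[CH2:5]`. The step drawn here, read from left to right, is an alpha',beta elimination of a free sulfonium ylide over five centres, the ylide carbon taking the beta hydrogen, giving an alkene and a sulfide. What sits on S6? Three groups: a meta-chlorophenyl ring, the methylene carbon C2, and a tert-butyl group joined through its quaternary carbon C8. The formal charges stand on neighbouring atoms, positive on S6 and negative on C2. And what lies next to the sulfur on the tert-butyl side? C8 carries three methyl carbons, two of them unlabelled and the third C5, and H5 is one of the hydrogens on C5. Which bonds change? The H5-C5 bond breaks, the new H5-C2 bond forms, and the C8-S6 bond breaks. What is new in the products? In the sulfide, C2 is a neutral methyl carbon on S6, and S6 bears no formal charge. In the alkene, C5-C8 rises to a double bond. The geometries come from B3LYP-D3(BJ)/def2-SVP; the barriers, electronic energies in the gas phase, count from the reactant at its lowest located minimum. This step's barrier is 9.5 kcal/mol at B3LYP-D3(BJ)/def2-SVP and 12.7 kcal/mol at B3LYP-D3(BJ)/def2-TZVP: it moves by +3.2 kcal/mol. In its class 62 steps are computed alike, median move +3.5 kcal/mol; eight of ten of those steps lie between +3.1 kcal/mol and +4.0 kcal/mol: this step lies inside that span. For a next step computed alike expect the barrier at B3LYP-D3(BJ)/def2-TZVP within 0.5 kcal/mol of its barrier at B3LYP-D3(BJ)/def2-SVP plus the class's median: of the steps counted, eight of ten or more bear that out. Before anything is added, this step's two barriers stand 3.2 kcal/mol apart; the sum comes to 13.0 kcal/mol with the median, 0.3 kcal/mol away: within the allowance. The 62 steps counted include this step.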